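`C/[N:8]=[CH:2]/[CH:6]=[C:5](/c1ccc([N+](=O)[O-])cc1)[O:3][C:1](C)=O`

N8-C1 has to be made and O3-C1 has to be broken, and you can read both from the reaction as drawn: `C/[N:8]=[CH:2]/[CH:6]=[C:5](/c1ccc([N+](=O)[O-])cc1)[O:3][C:1](C)=O>>C[N:8](/[CH:2]=[CH:6]\[C:5](c1ccc([N+](=O)[O-])cc1)=[O:3])[C:1](C)=O`. The step drawn here, read from left to right, is a 1,5-shift of an acyl group from oxygen to nitrogen.

What are you looking at on the left? Follow the open chain from one end to the other: N8, C2, C6, C5, O3, and then C1. N8 carries a methyl group and is doubly bonded to C2, which gives you an imine at this end of the molecule. C2 bears one hydrogen and is joined by a single bond to C6. C6 also bears one hydrogen and is doubly bonded to C5. C5 carries two substituents: O3 and a phenyl ring with a nitro group in the para position. O3 links C5 to C1, the carbonyl carbon of the acetyl group, which gives you an enol acetate at the other end.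

Does anything change inside the acetyl group? C1 keeps its methyl group and its carbonyl oxygen, and its bond to a heteroatom is the one that changes. And what happens along the chain? Four further bonds change order. C2-C6 rises to a double bond, and C5-O3 rises to a double bond as well. N8-C2 drops to a single bond, and C6-C5 drops to a single bond.

What is new in the product? N8 now bears the acetyl group beside its methyl group and C2, making it an amide nitrogen, and O3 is the oxygen of a ketone at C5, next to the same nitro-substituted phenyl ring.

Gas phase, electronic energies, barriers from the reactant at its lowest located minimum; the geometries come from B3LYP-D3(BJ)/def2-SVP. 9.5 kcal/mol at B3LYP/def2-SVP, 7.6 kcal/mol at B3LYP-D3(BJ)/def2-SVP: this step's barrier moves by -1.9 kcal/mol between the two. Among the 96 steps of its class computed alike the median move is -2.5 kcal/mol; between -4.8 kcal/mol and -0.6 kcal/mol lie eight of ten: this step lies inside that span. Add the class's median to a barrier at B3LYP/def2-SVP: in eight of ten or more of these steps the sum lay within 2.3 kcal/mol of the barrier at B3LYP-D3(BJ)/def2-SVP; on a next step of the class allow for as much. This step's own sum, 7.0 kcal/mol, misses its barrier at B3LYP-D3(BJ)/def2-SVP by 0.6 kcal/mol: within the allowance; without the median added the miss is 1.9 kcal/mol; this step is itself among the 96 steps counted.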